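`C[C@:7]12C[C@@H](Oc3ccccc3)[C@H:1]([CH:8]=[N:4]1)[N:2]=[N:3]2>>C[C:7]1=[N:4][CH:8]=[CH:1][C@H](Oc2ccccc2)C1.[N:2]#[N:3]`

`C[C@@:7]12CC[C@@H:1]([CH:8]=[N:4]1)[N:2]=[N:3]2>>C[C:7]1=[N:4][CH:8]=[CH:1]CC1.[N:2]#[N:3]`

One class holds both reactions shown: taken from left to right as drawn, either one is a retro-Diels-Alder loss of dinitrogen from the bridged adduct of an azine and an alkene or allene.

Same in both: the left-hand side is one bicycle with bridgeheads C1 and C7, joined by three two-atom bridges, and the right-hand side is two molecules, a six-membered ring and dinitrogen. On the left, one bridge is the nitrogen pair N2 and N3, doubly bonded to each other. A second bridge is C8 and N4, also doubly bonded, and the third is a pair of carbons. C7 bears a methyl group.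

Gone on the right: C7-N3 and N2-C1, the two bonds that tie the nitrogen pair to the bridgeheads. N3-N2 is the triple bond of free dinitrogen on the right. In the ring, C7-N4 rises to a double bond, C8-N4 drops to a single bond, and C1-C8 rises to a double bond. The ring runs C7, N4, C8, C1, then the two carbons of the third bridge.

Now the one changed group. The phenoxy member has a phenoxy group, through its oxygen, on the bridge carbon bonded to C1; the hydrogen member has a hydrogen there, which makes that carbon a plain methylene. A methylene links this carbon to C7. On the right-hand side the group is on the same carbon, bonded to C1 of the new double bond: next to an atom whose bonds change on both sides, and on none of those atoms.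

Structures are not part of the comparison: reactants and products are those optimised at B3LYP-D3(BJ)/def2-SVP for both levels; either member's reaction energy is a difference between the separate, relaxed molecules of the two sides: right-hand side less left-hand side; lower means further towards the negative; at 1.0 kcal/mol or less apart, two reaction energies are too close to call; the four reaction energies are electronic energies, computed for the gas phase.

At B3LYP-D3(BJ)/def2-SVP the reaction energy of the phenoxy member is -33.3 kcal/mol and that of the hydrogen member -31.6 kcal/mol: the phenoxy member is lower in reaction energy by 1.7 kcal/mol.

For the reaction energy at ωB97M-V/def2-TZVP the calculation returns -36.2 kcal/mol for the phenoxy member and -34.3 kcal/mol for the hydrogen member: the phenoxy member is lower in reaction energy by 1.9 kcal/mol.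

Run the hydrogen member's reaction forwards and the phenoxy member's backwards, on paper: the energy of that exchange is the hydrogen member's reaction energy less the phenoxy member's.

On going from B3LYP-D3(BJ)/def2-SVP to ωB97M-V/def2-TZVP the reaction energy of the phenoxy member shifts by -2.9 kcal/mol, the one of the hydrogen member by -2.7 kcal/mol; the difference was +1.7 kcal/mol and becomes +1.9 kcal/mol: a change of 0.2 kcal/mol.

In this class, where 416 pairs of 385 reactions are counted, a pair's difference changes by a median of 0.2 kcal/mol, against 3.1 kcal/mol for a reaction energy alone, both as sizes; in eight pairs out of ten the change is 0.5 kcal/mol or less; a lower member is named at B3LYP-D3(BJ)/def2-SVP in 191 pairs; at ωB97M-V/def2-TZVP that member stays lower in 168, gives way in none, and the call is too close in 23; this pair is one of the pairs counted for the class.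

For one more pair from the class, take the difference as it stands at B3LYP-D3(BJ)/def2-SVP and use that value at ωB97M-V/def2-TZVP: eight pairs out of ten stay within 0.5 kcal/mol; the lower member stays the lower in 168 of 191 pairs that can be ranked; a difference changes by 0.2 kcal/mol in the median, a reaction energy on its own shifts by 3.1 kcal/mol: at least twice as much; the accuracy of either level is not what these counts test.

This pair's own difference changes by 0.2 kcal/mol between the two settings, within the rule's 0.5 kcal/mol; the ranking is the same both times: the phenoxy member lies lower at B3LYP-D3(BJ)/def2-SVP and at ωB97M-V/def2-TZVP.

How often such an estimate holds was counted on some computed cases of the class; for further cases it may hold less often.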